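Look at the groups on the reacting atoms in this drawing: `C[B:8](C)[O:1][C:6](c1ccc(Br)cc1)=[CH2:3].[CH2:9]=[O:4]>>C[B:8](C)[O:4][CH2:9][CH2:3][C:6](c1ccc(Br)cc1)=[O:1]`. What stands on the left? You have two molecules. The first is `[CH2:3]=[C:6]([O:1][B:8](C)C)c1ccc(Br)cc1`: its oxygen O1 carries boron, B8, which bears two methyl groups, and O1 sits on C6, which bears a para-bromophenyl group and is joined by a double bond to the methylene carbon C3. The second is `[CH2:9]=[O:4]`, formaldehyde, with its carbon C9 joined by a double bond to its oxygen O4, and with only hydrogen on C9 beyond that. The step drawn here, read from left to right, is an aldol addition of a boron enolate to an aldehyde over a ring of six in which boron passes from the enolate's oxygen to the aldehyde's. And on the right? You have one molecule, `C[B:8](C)[O:4][CH2:9][CH2:3][C:6](=[O:1])c1ccc(Br)cc1`. Which bonds are new there? There are two: C3-C9 forms between the methylene carbon of the enolate and the aldehyde carbon, and B8-O4 forms between boron and the aldehyde oxygen. Which drawn bond is gone? O1-B8 breaks, and boron has left O1. What becomes of the two double bonds on the left? C3-C6 drops to a single bond, and O4-C9 drops to a single bond. And what of the carbon-oxygen link at C6? C6-O1 rises to a double bond, and C6 is now a ketone carbon carrying the para-bromophenyl group. What is C3 now? It is a methylene carbon between C6 and C9, and C9 is a methylene carbon bearing O4. For both reaction energies the reactant side's energy is taken off the product side's: a difference between the separate, relaxed molecules of the two sides; in this class two molecules become one; the level is B3LYP-D3(BJ)/def2-SVP in the gas phase, for geometries and harmonic frequencies too; free energies are for ideal gases at 298.15 K, each species at 1 atm; the entropy term of a correction is minus that temperature times the change of entropy, so a loss of entropy gives it a plus sign. This step's reaction energy is -37.0 kcal/mol in electronic energy and -20.8 kcal/mol in free energy: a correction of +16.2 kcal/mol. +12.4 kcal/mol is the entropy term by itself: two freely moving molecules have become one, which trades translation and rotation for vibration; zero-point energy and thermal enthalpy make up the other +3.8 kcal/mol of the correction. Taking every class together, over 30,148 computed steps in which two molecules become one, none larger than 28 non-hydrogen atoms, the middle one of the corrections is +18.1 kcal/mol; four in five stay between +16.0 kcal/mol and +19.8 kcal/mol; where no class is known, the rule by the count of molecules serves: add 18.1 kcal/mol to the electronic reaction energy and keep a margin of 2.1 kcal/mol. The margin is too narrow for some kinds of joining, though, whose correction is only about 15 kcal/mol. For the 70 steps counted in this class alone the correction has a median of +16.3 kcal/mol and spans +15.0 kcal/mol to +16.9 kcal/mol in four cases of five; this step's own correction lies inside that range. To estimate the reaction energy in free energy of a further step of this class, add 16.3 kcal/mol to its electronic reaction energy and allow a margin of 1.3 kcal/mol, that range's farthest reach from its median, which covers at least four in five of the counted steps; such a margin covers the correction alone and says nothing of how accurate either reaction energy is. This step by the count of molecules: -18.9 kcal/mol, against -20.8 kcal/mol from the calculation, a gap of 1.9 kcal/mol, inside the count's margin of 2.1 kcal/mol. Worked with the class's median, -37.0 kcal/mol plus 16.3 kcal/mol comes to -20.7 kcal/mol, which lies 0.1 kcal/mol from the computed -20.8 kcal/mol, inside the class's margin of 1.3 kcal/mol; the nearer estimate is the class's.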